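Two bonds change hands when the reaction is read off its structures: `CO[C@H:5]([CH:9]=[CH2:4])[O:6][C:3](N(C)C)=[CH2:7]>>CO/[CH:5]=[CH:9]\[CH2:4][CH2:7][C:3](N(C)C)=[O:6]`. The reactant is an acetal carbon bearing a methoxy group, a vinyl group and an oxygen that carries an aminoalkene unit; the product is a dimethylamide joined through two methylene groups to a methoxy-substituted alkene. C7-C4 forms and O6-C5 breaks.

In e, and in the order reactant end of the path, transition state, product end, the labelled atoms bear these IAO charges, at B3LYP-D3(BJ)/def2-SVP: C7 -0.43, -0.42, -0.28; C3 0.28, 0.34, 0.42; O6 -0.39, -0.51, -0.51; C5 0.27, 0.21, 0.07; C9 -0.15, -0.21, -0.22; C4 -0.27, -0.22, -0.23.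

O6 is the oxygen that links the acetal carbon to the carbon bearing the dimethylamino group, and it ends as the carbonyl oxygen of the amide. In the calculation, the largest shift toward negative charge among the labelled atoms on the way to the transition state is O6's: 0.12 e. Of the whole shift in charge on the labelled atoms about half lies before the transition state.

The Wiberg bond orders (IAO basis, at B3LYP-D3(BJ)/def2-SVP) of the bonds that change, again at the reactant end of the path, the transition state and the product end: C7-C4 0.00, 0.23, 0.99; O6-C5 0.90, 0.38, 0.00; C3-O6 0.99, 1.28, 1.67; C5-C9 1.00, 1.26, 1.84; C7-C3 1.76, 1.46, 0.97; C9-C4 1.97, 1.63, 1.02.

O6-C5 is the link between the bridging oxygen and the acetal carbon, while C7-C4 joins the two terminal methylene carbons, one from the aminoalkene unit and one from the vinyl group. The computed orders show that at the transition state O6-C5, which breaks, has gone through 58% of its change in bond order, the most among the bonds that form or break, and C7-C4, which forms, through 23%, the least. The synchronicity at the transition state is 0.56: it is counted only over the bonds that form or break (C7-C4 and O6-C5), not over those that only change their order, and 1 would mean that all of them have gone through the same share of their change in bond order.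

At the transition state the reacting atoms form a ring of six atoms in a boat shape, and O6 is a member of that ring through both of its changing bonds. The Wiberg orders of an atom's own changing bonds, summed at the reactant end of the path, then at the transition state, then at the product end: O6 (O6-C5 and C3-O6): 1.89, 1.66, 1.67, with a value at the transition state that is neither its lowest nor its highest by as much as 0.10.

For the passage of the allyl and aminoalkene units through this boat-shaped ring the calculation gives a 24.7 kcal/mol barrier in electronic energy above the reactant at its lowest located minimum at ωB97M-V/def2-TZVP//B3LYP-D3(BJ)/def2-SVP in the gas phase.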